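At the reactant end of the path, before any bond has started to change, two separate molecules lie side by side, and the whole step is drawn as `C/[CH:8]=[N+:1](/C)[O-:7].C1CC[C:6](=[S:2])CC1>>C[C@H:8]1[N:1](C)[O:7][C:6]2(CCCCC2)[S:2]1`.

As drawn, from left to right, this step is a 1,3-dipolar cycloaddition of a nitrone to a thiocarbonyl group.

What is the first molecule? It is the nitrone `C/[CH:8]=[N+:1](/C)[O-:7]`. Its reacting part is a row of three atoms: C8, N1 and O7. C8 is double-bonded to N1, and N1 is single-bonded to O7. The formal charges stand on this row, plus on N1 and minus on O7.

What sits on those three atoms? C8 bears a methyl group and one hydrogen. N1 bears a methyl group of its own. O7 is bonded to N1 and to nothing else.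

What is the second molecule? It is `S=C1CCCCC1`, a six-membered ring of carbon atoms, one of which carries a doubly bonded sulfur. In labels it reads `C1CC[C:6](=[S:2])CC1`: the ring carbon of the thiocarbonyl group is C6, and the sulfur is S2.

What sits on these two atoms? C6 bears no hydrogen; its two other neighbours are the methylene groups of the ring. S2 is bonded to C6 and to nothing else.

Which bonds form? There are two new bonds. C8-S2 joins the carbon end of the nitrone to the sulfur. O7-C6 joins the oxygen end of the nitrone to the ring carbon.

What happens to the two double bonds? C8-N1 drops to a single bond. S2-C6 drops to a single bond. No bond breaks in this step, and the bond between nitrogen and oxygen stays in place.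

What comes out at the other end? The product is `C[C@H:8]1[N:1](C)[O:7][C:6]2(CCCCC2)[S:2]1`. It holds a five-membered ring and a six-membered ring, and the two rings share one atom. That shared atom is C6. Going round the new ring, the atoms are C8, N1, O7, C6 and S2, and S2 closes back onto C8. C8 now carries four different neighbours: its methyl group, its hydrogen, N1 and S2. N1 still bears its methyl group. The formal charges of the nitrone are gone, and the product carries none.

Energies are electronic, at B3LYP-D3(BJ)/def2-SVP in the gas phase, counted from the complex of the two partners; how far a bond has come means the share made of its change in Wiberg bond order between the path's two ends. 5.0 kcal/mol is the barrier, -15.7 kcal/mol the reaction energy. At the saddle point C8-S2 measures 2.60 Å (bond order 0.28) and O7-C6 measures 1.99 Å (bond order 0.40).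

There the two forming bonds have come 36% of their way on the mean; in its class, 32 steps computed alike, the median is 34% and eight of ten lie between 28% and 39%: this step lies inside that span. Cut in two at their median reaction energy, -15.2 kcal/mol, these steps part so: the more downhill half has its saddle points at a median of 32%, the other half at 37%: in this class the bonds have come less far at the saddle points of the more downhill steps; this step is of the more downhill half. Beside two other classes computed alike, from the most downhill on, each with its median reaction energy and the median of how far the bonds have come at its saddle points: a Diels-Alder reaction, 3,898 steps: -35.0 kcal/mol, 35%; this step's class, 32 steps: -15.2 kcal/mol, 34%; a [1,7]-sigmatropic hydrogen shift, 344 steps: -0.8 kcal/mol, 50%. In this step's class the bonds have come within 6 points of the class's median in eight of ten or more of the steps: so much to allow for on a next step of the class; less far the more downhill that next step is.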